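The two partners are `CO[B:3](OC)[CH2:7][CH:6]=[CH2:1]` and `CC[CH:5]=[O:2]`. In the boron compound, B3 carries two methoxy groups and the methylene carbon C7. C7 is joined to C6, and C6 is drawn with a double bond to the terminal methylene carbon C1. In the aldehyde, the carbonyl carbon C5 bears an ethyl group, a hydrogen and the oxygen O2.

Which bonds must change to reach `CC[C@@H:5]([CH2:1][CH:6]=[CH2:7])[O:2][B:3](OC)OC`? C1-C5 forms and B3-O2 forms, while C7-B3 breaks. C6-C7 rises to a double bond, C1-C6 drops to a single bond, and O2-C5 drops to a single bond. The six reacting atoms make up the ring of the transition state, a ring of six atoms in the chair shape.

What would one expect from the structures alone? The forecaster reasoned that the contact between boron and oxygen would be set up first, since a lone pair meeting an empty orbital should cost little. It reasoned that the carbon-carbon bond would form only as the ring closes. The forecaster thought that the methoxy groups would feed lone-pair density into boron and weaken its pull on the oxygen, so the barrier should be raised by them. The forecaster assumed that the ethyl group would add a little to that barrier. As to the place of the saddle point, the transition state was expected to be central. The forecaster pictured all bond changes crossing one saddle, and it expected a path in one stage.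

Two conventions come before the numbers. For the energies, unless something else is named, an energy here is an electronic energy at B3LYP-D3(BJ)/def2-SVP in the gas phase, and a barrier is counted from the complex of the two partners. For the bonds, the bond orders are of Wiberg's kind, in the IAO basis and the charges are IAO charges.

Where do the atoms stand at the reactant end of the stretch? The things to look at are the gap between the terminal allyl carbon and the carbonyl carbon, the gap between boron and oxygen, and the bond from boron to its methylene carbon. In the calculation, at 1% of the stretch of the path in which the bonds change the electronic energy at B3LYP-D3(BJ)/def2-SVP in the gas phase is 2.8 kcal/mol above the complex of the two partners, with C1-C5 at 2.96 Å (bond order 0.03), B3-O2 at 2.19 Å (0.17), C7-B3 at 1.61 Å (0.91).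

How high is the top of the path? The climb comes out as an 8.3 kcal/mol barrier in electronic energy above the complex of the two partners at B3LYP-D3(BJ)/def2-SVP in the gas phase. Single-point energies on the same geometries give an 11.2 kcal/mol barrier in electronic energy above the complex of the two partners at ωB97M-V/def2-TZVP//B3LYP-D3(BJ)/def2-SVP in the gas phase. On the height, the blind forecast of 17.0 kcal/mol for the barrier in electronic energy above the complex of the two partners at B3LYP-D3(BJ)/def2-SVP in the gas phase came out 8.7 kcal/mol too high.

Where does the saddle point lie with respect to the bond changes? The blind forecast that the transition state would be central does not hold: judged by how far the bond changes have come, the transition state is early.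

What does the ring look like beyond the top? The same three distances are the ones to watch, now with the allyl group passing from boron to carbon. The computed path shows that at 75% of the stretch of the path in which the bonds change the electronic energy at B3LYP-D3(BJ)/def2-SVP in the gas phase is 4.8 kcal/mol below the complex of the two partners, with C1-C5 at 1.80 Å (bond order 0.79), B3-O2 at 1.44 Å (0.91), C7-B3 at 1.97 Å (0.35).

Do the bonds at boron change one after the other? For the two bonds that boron exchanges, along the path C7-B3 lags behind B3-O2. Concerning the pair of new bonds, the blind forecast that B3-O2 would change before C1-C5 along the path has the numbers leaning in its favour: the bond orders given above put B3-O2 ahead, though the lead is not large enough on every measure for a firm call.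

Does the path contain any pause between these changes? As for its overall form, the forecast that the path would run in one stage holds: along the path the bonds change in one stage.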